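Seeing `CC(C)(C)O[C@:2](Oc1ccccc1)([N@@H+:1]1C(C)(C)C=C(CN2CCCCC2)C1(C)C)[O-:6].[nH:5]1[c:3](=[O:10])cccc1>>c1(O[C@:2](OC(C)(C)C)([OH:6])[N:1]2C(C=C(CN3CCCCC3)C2(C)C)(C)C)ccccc1.[OH:10][c:3]1[n:5]cccc1`, the forecaster thought of the pyridone as a two-point shuttle. The drawing shows a proton relay via 2-pyridone that turns a zwitterionic tetrahedral adduct into the neutral form.

What can be read off the drawing alone? In the substrate N1 carries H1 and a positive charge, and O6 on C2 carries a negative charge. C2 also bears N1, a tert-butoxy oxygen and a phenoxy oxygen. In the pyridone H5 sits on N5, and O10 is doubly bonded to C3. In the products the former H5 is bonded to O6 and the former H1 is bonded to O10. Two bonds form, O6-H5 and H1-O10. Two bonds break, N1-H1 and N5-H5.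

What would somebody holding only these structures expect? The forecaster reasoned that the charge separation in the substrate would be poorly stabilised in the gas phase. The forecaster judged O6 to be strongly basic. The forecaster judged the proton on N1 to be acidic. The forecaster expected short contacts from H5 to O6 and from H1 to O10 on the reactant side, so little reorganisation should be needed. The forecaster pictured the nitrogen and oxygen of the pyridone as matching the spacing of N1 and O6 across C2. The forecaster expected a very small electronic barrier, and it reasoned that zero-point loss of the two stretching modes would shrink it further. The forecaster reasoned that the oxyanion was the driving force. H5 should therefore sit largely on O6 in the transition state, with O6-H5 only moderately stretched beyond a normal hydroxyl length. The forecaster pictured O10 as pulling H1 from N1 only in response, so H1-O10 should be long there.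

Three things now have to be known: how high the saddle point stands, and how long each of the two new bonds is there. Any energy needs its terms fixed beforehand. For the energies, values are gas-phase free energy (Grimme's treatment of low modes, at 298 K and 1 atm), measured from the minimum on the reactant side; in that minimum the molecules form a single complex. OrbMol v2 (a neural network potential) gave both geometries and energies.

What is the balance between the two sides? The calculation puts it at a reaction energy of 1.4 kcal/mol, from start to end of the path, the products lying together as one complex. And the height of the saddle point? This step has a 4.2 kcal/mol barrier. The blind guess of 3.0 kcal/mol for the barrier proved 1.2 kcal/mol too low. The barrier counts from one arrangement and conformer of the partners, and a lower one is not ruled out.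

Next comes the geometry, and a length can only be judged against a reference on each side. For the reactants the optimised structure has N1-H1 of length 1.04 Å in the path's first minimum and N5-H5 at 1.05 Å at the path's start. For the products the reference values are O6-H5 at 1.00 Å at the end of the path and H1-O10 at 0.99 Å at the product end of the path.

How long is the contact between H5 and O6 at the transition state? The transition state shows N5-H5 of length 1.59 Å at the transition state and O6-H5 at 1.03 Å at the saddle point. The guess of 1.10 Å for O6-H5 lay 0.07 Å too long.

What does a second measure say about the bonds in that one picture? For that measure, bond orders are Wiberg's, by GFN2-xTB. Around H5 the calculation assigns an N5-H5 bond order of 0.16 in the transition state and an O6-H5 bond order of 0.70. Around H1 the values are an N1-H1 bond order of 0.50 and an H1-O10 bond order of 0.36. The two oxygens that receive protons are bonded to carbon as well, and those bonds carry a C2-O6 bond order of 1.05 and an O10-C3 bond order of 1.30.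

What remains is the other proton. N5-H5 in the transition state, 1.59 Å, is longer than N1-H1, 1.22 Å. The distance left to check belongs to O10, and the optimised saddle point shows H1-O10 at 1.30 Å at the transition state. The guess of 1.40 Å for H1-O10 proved 0.10 Å too long. The potential was fitted to ωB97M-V with def2-TZVPD. A correction fitted to DFT on similar steps lowered the energy of the saddle point by three tenths of a kcal/mol.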